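I start with what is drawn. The reactant is `CO[C:2]1=[CH:1][CH2:9][O:6][C:7](=O)[CH2:8]1`. It is a six-membered ring. A methoxy group sits on C2. C2 is doubly bonded to C1. C1 carries the methylene C9, and C9 is bonded to the ring oxygen O6. O6 is bonded to the carbonyl carbon C7. C7 is bonded to the methylene C8, and C8 closes the ring back at C2.

The products are `CO[C:2]([CH:1]=[CH2:9])=[CH2:8]` and `O=[C:7]=[O:6]`. I read off the changes. C8-C7 breaks. C9-O6 breaks. C8-C2 rises to a double bond. C1-C9 rises to a double bond. O6-C7 rises to a double bond. C2-C1 drops to a single bond. Carbon dioxide leaves, and a methoxy diene stays.

What would one expect from the structures alone? The forecaster pictured a cycloreversion and expected a single transition state with no intermediate. The forecaster reasoned that stretching C9-O6 would put positive character on C9, and that this would be relayed through C1 and C2 to the methoxy oxygen. It reasoned that C8 would get no comparable help, so C9-O6 should go before C8-C7. The forecaster thought the methoxy group would ease the cost only a little, so the barrier should demand strong heating. The forecaster judged that the transition state should be central.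

Now I walk the path. I need my conventions before any number: the level is B3LYP-D3(BJ)/def2-SVP in the gas phase and the energies are given in electronic energy, unless something else is named; a barrier is counted from the minimum at the reactant end of the path. One more: by bond order is meant the Wiberg bond order in the IAO basis.

I stop partway up the climb and look at the two breaking bonds side by side: at 24% of the stretch of the path in which the bonds change the electronic energy at B3LYP-D3(BJ)/def2-SVP in the gas phase is 23.2 kcal/mol above the minimum at the reactant end of the path, with C8-C7 at 1.57 Å (bond order 0.88), C9-O6 at 1.89 Å (0.59).

Which bond is where? The sequence: the blind forecast that C9-O6 would change before C8-C7 along the path holds: along the path C8-C7 lags behind C9-O6. I commit to that and move on.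

Where is the top? In the calculation, the transition state comes at 46% of the stretch of the path in which the bonds change. As to its character, the blind forecast that the transition state would be central holds: judged by how far the bond changes have come, the transition state is central.

How high is the top? The path's own energy profile shows a 28.8 kcal/mol barrier in electronic energy above the minimum at the reactant end of the path at B3LYP-D3(BJ)/def2-SVP in the gas phase. Single points on the same geometries give a 32.9 kcal/mol barrier in electronic energy above the minimum at the reactant end of the path at ωB97M-V/def2-TZVP//B3LYP-D3(BJ)/def2-SVP in the gas phase. The blind forecast of 38.0 kcal/mol for the barrier in electronic energy above the minimum at the reactant end of the path at B3LYP-D3(BJ)/def2-SVP in the gas phase lies 9.2 kcal/mol over the calculated value.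

Now the far side. I look at the same two distances near the product end, where the carbon dioxide unit is parting from the diene: at 97% of the stretch of the path in which the bonds change the electronic energy at B3LYP-D3(BJ)/def2-SVP in the gas phase is 8.8 kcal/mol above the minimum at the reactant end of the path, with C8-C7 at 2.34 Å (bond order 0.11), C9-O6 at 2.63 Å (0.02).

One question is left, the number of stages between the two ends. On the form of the profile, the blind forecast that the path would run in one stage holds: the path has a single stage.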